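`C[Si:6](C)(C)[N:5](c1ccoc1)[CH:4]=[O:1]`

Look at what the drawing hands you. N5 carries three things: the trimethylsilyl group through Si6, a furan ring bound through one of its carbons, and C4. That C4 bears one hydrogen and a double bond to O1, so you have a formamide with silicon on its nitrogen. Here is the reaction as drawn: `C[Si:6](C)(C)[N:5](c1ccoc1)[CH:4]=[O:1]>>C[Si:6](C)(C)[O:1]/[CH:4]=[N:5]/c1ccoc1`. As drawn, from left to right, this step is a 1,3-shift of a silyl group from nitrogen to oxygen.

Which bonds must change? Si6-O1 forms and Si6-N5 breaks. On the drawing, C4-O1 drops to a single bond and N5-C4 rises to a double bond. The furan ring and the three methyl groups on Si6 appear on both sides of the arrow.

What would a forecaster expect who saw only these structures? The forecaster reasoned that silicon would readily expand its coordination. It reasoned that the oxygen lone pair could attach to Si6 while the bond to nitrogen was only lengthening. The forecaster expected Si6-O1 to change before Si6-N5. The forecaster judged that the transition state should sit near the middle of the path, with the new bond partly formed and the old one partly broken. It expected one passage through one transition state, with no intermediate on the way. The forecaster thought that the ease of hypervalent silicon would hold the barrier down.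

Now you can follow the path itself. What follows is electronic energy at B3LYP-D3(BJ)/def2-SVP in the gas phase wherever nothing else is named, with each barrier counted from the minimum at the reactant end of the path. Bond orders are Wiberg bond orders in the IAO basis. Put your eye on the distances from Si6 to O1 and to N5. 1% into the stretch of the path in which the bonds change, the electronic energy at B3LYP-D3(BJ)/def2-SVP in the gas phase stands at 8.6 kcal/mol above the minimum at the reactant end of the path; Si6-O1 is 2.66 Å long (bond order 0.06), Si6-N5 is 1.87 Å long (0.69).

Where does the transition state lie? The transition state comes at 39% of the stretch of the path in which the bonds change. The blind forecast that the transition state would be central holds: the two forming and breaking bonds have made 46% of their change in bond order at the transition state, on average: by that measure (under 40% early, over 60% late) it is central; where it lies on the way, in per cent of the stretch, is another measure.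

How high is the saddle point? The calculation arrives at a barrier in electronic energy above the minimum at the reactant end of the path at ωB97M-V/def2-TZVP//B3LYP-D3(BJ)/def2-SVP in the gas phase that comes to 19.5 kcal/mol. Beside it stands a barrier in electronic energy above the minimum at the reactant end of the path at B3LYP-D3(BJ)/def2-SVP in the gas phase that comes to 20.6 kcal/mol. The blind forecast of 24.0 kcal/mol for the barrier in electronic energy above the minimum at the reactant end of the path at B3LYP-D3(BJ)/def2-SVP in the gas phase lies 3.4 kcal/mol over the calculated value.

Do Si6-O1 and Si6-N5 change together or one after the other? Si6-O1 reaches half of its change at 38% of the stretch of the path in which the bonds change, and Si6-N5 reaches half of its change at 45% of that stretch. The blind forecast that Si6-O1 would change before Si6-N5 along the path has the numbers leaning its way: they put Si6-O1 ahead, though not by enough on every measure for a firm call.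

And the shape of the path? The forecast that the path would run in one stage holds: along the path the bonds change in one stage.

Now look again at Si6-O1 and Si6-N5. 51% into the stretch of the path in which the bonds change, the electronic energy at B3LYP-D3(BJ)/def2-SVP in the gas phase stands at 19.3 kcal/mol above the minimum at the reactant end of the path; Si6-O1 is 1.93 Å long (bond order 0.48), Si6-N5 is 2.18 Å long (0.32). At 51% of that stretch the path is not yet at its end: the energy there lies 17.0 kcal/mol above the minimum at the product end of the path. The step carries a 2.3 kcal/mol reaction energy in electronic energy between the minima at the two ends of the path at B3LYP-D3(BJ)/def2-SVP in the gas phase.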